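`C[C:1]1=[CH:7][C:9](=O)[C@:8]1(C)C1OCCO1`

A: Start with the reactant. It is built on a four-membered ring. C1 carries a methyl group and is double-bonded to C7, which carries one hydrogen. C9 is the carbonyl carbon, and C8 carries a methyl group and a second ring, attached through the carbon that sits between two oxygens. That second ring has five members.

B: C8 has no hydrogen, then. What does the step do to these atoms?

A: As drawn, the step is `C[C:1]1=[CH:7][C:9](=O)[C@:8]1(C)C1OCCO1>>C/[C:1]([CH:7]=[C:9]=O)=[C:8](\C)C1OCCO1`

B: Which bonds change?

A: C9-C8 breaks, and the four-membered ring is open. C9-C7 rises to a double bond, C1-C8 rises to a double bond, and C7-C1 drops to a single bond. C9 keeps its oxygen, and the methyl groups and the second ring stay on their carbons.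

A: As drawn, from left to right, this step is an electrocyclic ring opening of a cyclobutenone to a vinylketene.

B: Where do the structures of this step come from?

A: The saddle point and the minima on both sides were optimised at B3LYP-D3(BJ)/def2-SVP in gas phase. Every other level here is a single point on those structures.

B: Then the questions are plain. How high is the barrier at each level? How far apart do the levels lie, and in which direction does each one shift it?

A: First the convention: energies are given in electronic energy at B3LYP-D3(BJ)/def2-SVP in the gas phase, unless something else is named, and a barrier is counted from the reactant at its lowest located minimum. Now the shifts, beginning with the smaller basis set and no dispersion term. Going from B3LYP-D3(BJ)/def2-SVP to B3LYP/6-31G(d)//B3LYP-D3(BJ)/def2-SVP, in electronic energy in the gas phase, raises the barrier, counted from the reactant at its lowest located minimum, by 1.3 kcal/mol.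

B: And B3LYP-D3(BJ)/6-31G(d)?

A: Going from B3LYP-D3(BJ)/def2-SVP to B3LYP-D3(BJ)/6-31G(d)//B3LYP-D3(BJ)/def2-SVP, in electronic energy in the gas phase, moves the barrier, counted from the reactant at its lowest located minimum, by 0.0 kcal/mol, which counts as about the same.

B: Now the other basis set, B3LYP-D3(BJ)/def2-TZVP.

A: Going from B3LYP-D3(BJ)/def2-SVP to B3LYP-D3(BJ)/def2-TZVP//B3LYP-D3(BJ)/def2-SVP, in electronic energy in the gas phase, lowers the barrier, counted from the reactant at its lowest located minimum, by 1.9 kcal/mol.

B: And a different functional, M06-2X/6-31G(d)?

A: Going from B3LYP-D3(BJ)/def2-SVP to M06-2X/6-31G(d)//B3LYP-D3(BJ)/def2-SVP, in electronic energy in the gas phase, raises the barrier, counted from the reactant at its lowest located minimum, by 3.4 kcal/mol.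

B: What are the barriers themselves, in that order of levels?

A: Keeping the structures of the saddle point and of the minima on both sides as B3LYP-D3(BJ)/def2-SVP gave them, the barrier in electronic energy above the reactant at its lowest located minimum in the gas phase is 29.5 kcal/mol at B3LYP-D3(BJ)/def2-SVP, 30.9 kcal/mol at B3LYP/6-31G(d), 29.5 kcal/mol at B3LYP-D3(BJ)/6-31G(d), 27.7 kcal/mol at B3LYP-D3(BJ)/def2-TZVP, 33.0 kcal/mol at M06-2X/6-31G(d) and 30.6 kcal/mol at PBE0-D3(BJ)/def2-TZVP.

B: Now the two sides of the step. What separates the relaxed molecules `CC1=CC(=O)[C@]1(C)C1OCCO1` and `C/C(C=C=O)=C(\C)C1OCCO1`, and does the sign of that energy change from level to level?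

A: The calculation finds a reaction energy of 3.6 kcal/mol in electronic energy between the separate, relaxed molecules of the two sides at B3LYP-D3(BJ)/def2-SVP in the gas phase.

B: And the single points?

A: They open with a reaction energy of 4.2 kcal/mol in electronic energy between the separate, relaxed molecules of the two sides at B3LYP/6-31G(d)//B3LYP-D3(BJ)/def2-SVP in the gas phase, then a reaction energy of 4.1 kcal/mol in electronic energy between the separate, relaxed molecules of the two sides at B3LYP-D3(BJ)/6-31G(d)//B3LYP-D3(BJ)/def2-SVP in the gas phase.

B: The remaining levels?

A: Next comes a reaction energy of 1.0 kcal/mol in electronic energy between the separate, relaxed molecules of the two sides at B3LYP-D3(BJ)/def2-TZVP//B3LYP-D3(BJ)/def2-SVP in the gas phase, then a reaction energy of 5.3 kcal/mol in electronic energy between the separate, relaxed molecules of the two sides at M06-2X/6-31G(d)//B3LYP-D3(BJ)/def2-SVP in the gas phase. Closing the series is a reaction energy of 5.7 kcal/mol in electronic energy between the separate, relaxed molecules of the two sides at PBE0-D3(BJ)/def2-TZVP//B3LYP-D3(BJ)/def2-SVP in the gas phase.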